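On seeing the structures, the forecaster pictured a ring of five reacting atoms in which a hydrogen changes hands while a carbon-carbon bond gives out. What can be read off the drawing without any such picture? The reactant is `C[C:8](=O)[C:6](C)(C)[O:9][NH:2]C`. In it H2 sits on N2, N2 is bonded to O9, O9 to C6, and C6 carries two methyl groups and the acetyl carbon C8. The products are `C/[N:2]=[O+:9]/[C-:6](C)C` and `C[CH:8]=O`. Between these pictures C8-H2 forms, C6-C8 breaks and N2-H2 breaks. One product is drawn with a positive formal charge on O9 and a negative one on C6.

What did the forecaster make of that? The forecaster reasoned that a carbon bearing a negative charge and two methyl groups would be a poor place for the electrons of the broken bond. It thought that the positively charged oxygen beside it would add to the cost. The forecaster argued that the five-membered ring would force a bent hydrogen transfer, so that neither the transfer nor the cleavage would be well aligned. The products were therefore expected to lie high above the reactant, and the barrier was expected to be large. The forecaster concluded that the transition state should be late. It expected C6-C8 to be largely broken there and N2-H2 to be stretched toward a hydrogen shared between its two partners.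

What has to be known to test this? The geometry of the saddle point comes before anything else. The calculation gives 1.25 Å for C8-H2 and 2.19 Å for C6-C8 and 1.48 Å for N2-H2 at the transition state.

Lengths alone do not say how much bonding remains, and a measure has to be named: by bond order is meant the Wiberg bond order in the IAO basis, by charge the IAO charge, at B3LYP-D3(BJ)/def2-SVP on the data set's geometries. By that measure the calculation gives C6-C8 with a bond order of 0.31 at the transition state and N2-H2 with a bond order of 0.33. The new bond appears as C8-H2 with a bond order of 0.58. How do the two breaking bonds stand against each other? C6-C8 and N2-H2 are about equally far along at the transition state. Over all three bonds, on average the three forming and breaking bonds stand at 65% of their change in bond order at the transition state. The calculation also gives a synchronicity of 0.99 at the transition state. The drawing keeps C6-O9 single on both sides, and here the calculation gives C6-O9 with a bond order of 1.16 at the transition state.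

Is the charge pattern of the drawn product visible at the saddle point? The calculation gives C6 with a charge of 0.22 e at the transition state and N2 with a charge of -0.21 e.

Now the energies, and with them the question of what they are counted from and whose they are. On the convention: barriers are counted from the reactant as the data set optimised it on its own; unless something else is named they are given in electronic energy, in the gas phase, at B3LYP-D3/TZVP. The RGD1 data set reports no path followed from this saddle point at a DFT level; it assigned the saddle point to this reaction with a trained classifier; the energies, at B3LYP-D3/TZVP, are the set's own, and the bond orders and charges are ours, at B3LYP-D3(BJ)/def2-SVP on the set's geometries.

How high is the climb? The calculation gives a barrier of 63.3 kcal/mol in electronic energy at B3LYP-D3/TZVP in the gas phase (above the reactant as the data set optimised it on its own). Where do the two products stand? The calculation gives a reaction energy of 52.5 kcal/mol in electronic energy at B3LYP-D3/TZVP in the gas phase (between the molecules of the two sides, each as the data set optimised it on its own). What remains for the way back? The calculation gives a reverse barrier of 10.8 kcal/mol in electronic energy at B3LYP-D3/TZVP in the gas phase (above the separate products, each as the data set optimised it on its own).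

That leaves the items one by one. On the barrier: the blind forecast of 52.0 kcal/mol for the barrier in electronic energy at B3LYP-D3/TZVP in the gas phase (above the reactant as the data set optimised it on its own) was 11.3 kcal/mol too low. On the position of the saddle point: the blind forecast that the transition state would be late holds: this is a late transition state. On the carbon-carbon bond: the blind forecast of 2.05 Å for C6-C8 at the transition state was 0.14 Å too short, which counts as a hit. On the bond from nitrogen to hydrogen: the forecast of 1.45 Å for N2-H2 was 0.03 Å too short, which counts as a hit.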